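`C[CH:4](C)[CH2:7][NH2:9].N[NH:2][N:11]=[CH2:6]`

What has to be made and what has to be broken? H9-N11 forms and C4-H2 forms; N9-H9 breaks, C4-C7 breaks and N2-H2 breaks. That is read straight off the reaction `C[CH:4](C)[CH2:7][NH2:9].N[NH:2][N:11]=[CH2:6]>>C[CH2:4]C.[NH:9]=[CH2:7].[NH2+]=[N:2][NH:11][CH2-:6]`.

The amine `C[CH:4](C)[CH2:7][NH2:9]` carries the isopropyl carbon C4, joined to the methylene carbon C7, which bears the nitrogen N9 with its hydrogen H9. The partner `N[NH:2][N:11]=[CH2:6]` has a chain of three nitrogens ending in the methylene carbon C6; N2 holds H2, and N11 sits between N2 and C6. The drawn products are three: propane `C[CH2:4]C`, where C4 now holds the former H2; the imine `[NH:9]=[CH2:7]`, where C7-N9 rises to a double bond; and `[NH2+]=[N:2][NH:11][CH2-:6]`, drawn with a formal negative charge on C6 and a formal positive charge on the terminal nitrogen, where C6-N11 drops to a single bond and the bond between N2 and the terminal nitrogen rises to a double bond. So two hydrogens travel in opposite directions between the two molecules, and a carbon-carbon bond is cut.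

A drawing gives no sequence. Do the five bonds change at one time or one after another? Where on the path does the transition state lie? How high is the climb? Each question needs a number, and each number needs its convention.

For the conventions: the bond orders are of Wiberg's kind, in the IAO basis. Further, energies are given in electronic energy at B3LYP-D3(BJ)/def2-SVP in the gas phase, unless something else is named, and a barrier is counted from the complex of the two partners.

Take a point near the reactant end, and look at the two nitrogen-bound hydrogens and at the carbon-carbon distance: at 26% of the stretch of the path in which the bonds change the electronic energy at B3LYP-D3(BJ)/def2-SVP in the gas phase is 39.7 kcal/mol above the complex of the two partners, with H9-N11 at 1.83 Å (bond order 0.09), C4-H2 at 1.89 Å (0.05), N9-H9 at 1.02 Å (0.82), C4-C7 at 2.03 Å (0.75), N2-H2 at 1.02 Å (0.82).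

The next thing to know is where the top of the path stands. In the calculation, the transition state comes at 57% of the stretch of the path in which the bonds change. What do the five bonds look like there? Here the carbon-carbon bond and the pair of bonds around H2 deserve attention beside the pair around H9: at 57% of the stretch of the path in which the bonds change the electronic energy at B3LYP-D3(BJ)/def2-SVP in the gas phase is 70.3 kcal/mol above the complex of the two partners, with H9-N11 at 1.70 Å (bond order 0.17), C4-H2 at 1.30 Å (0.50), N9-H9 at 1.07 Å (0.72), C4-C7 at 2.30 Å (0.28), N2-H2 at 1.46 Å (0.34).

How is that position to be judged as a whole? By the computed bond orders, judged by how far the bond changes have come, the transition state is central.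

Now the sequence. H2 has one bond to give up and one to take on. Along the path N2-H2 and C4-H2 change together. The same question goes for H9, between N9 and N11. Along the path N9-H9 and H9-N11 change together. How do the two hydrogen transfers stand to each other? Along the path N9-H9 lags behind N2-H2. And the cutting of the carbon skeleton against the move of H9? Along the path C4-C7 changes before H9-N11. Does that make separate stages? The computed profile says that the path has a single stage.

What is left to check is the product end. Look again at H9, and at the gap between C4 and C7: at 99% of the stretch of the path in which the bonds change the electronic energy at B3LYP-D3(BJ)/def2-SVP in the gas phase is 47.5 kcal/mol above the complex of the two partners, with H9-N11 at 1.08 Å (bond order 0.71), C4-H2 at 1.09 Å (0.86), N9-H9 at 1.68 Å (0.17), C4-C7 at 2.68 Å (0.03), N2-H2 at 1.98 Å (0.04).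

Finally the height. The top of the path corresponds to a barrier of 70.3 kcal/mol in electronic energy above the complex of the two partners at B3LYP-D3(BJ)/def2-SVP in the gas phase. A sceptic asks for a second opinion on the same geometry, and it amounts to a barrier of 80.3 kcal/mol in electronic energy above the complex of the two partners at ωB97M-V/def2-TZVP//B3LYP-D3(BJ)/def2-SVP in the gas phase.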